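`FC(F)[c:6]1[n:7][n:1][n:8](-c2ccccc2)[n:4]1`

How high is the barrier when this tetrazole gives off dinitrogen, and what are all the different numbers that could be quoted for it?

Let us begin with the drawing. The difluoromethyl group sits on C6 and the phenyl group sits on N8: `FC(F)[c:6]1[n:7][n:1][n:8](-c2ccccc2)[n:4]1>>FC(F)[C:6]#[N+:4][N-:8]c1ccccc1.[N:7]#[N:1]`. The ring has five atoms, one carbon and four nitrogens. C6 stands between N7 and N4, and N8 stands between N1 and N4. The bonds C6-N7 and N8-N1 break. N7 and N1 leave as `N#N`. What remains is `FC(F)C#[N+][N-]c1ccccc1`.

As drawn, from left to right, this step is a loss of dinitrogen from a 2,5-disubstituted tetrazole to a nitrile imine.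

Before any calculation, a forecaster looked at these structures alone. The forecaster expected the ring to lose a great deal of its stabilisation on the way to the transition state. It reasoned that the nitrile imine would receive only modest stabilisation in return. The forecaster reasoned that the withdrawing difluoromethyl group should push the barrier up. For the reaction energy, the forecaster expected the strong triple bond of dinitrogen to repay the lost ring bonding only in part. The forecaster judged that the nitrile imine would remain a high-energy species, so the electronic energy of the two products should end above that of the reactant.

We need a convention before any number: energies are given in electronic energy at ωB97M-V/def2-TZVP//B3LYP-D3(BJ)/def2-SVP in the gas phase, unless something else is named, and a barrier is counted from the reactant at its lowest located minimum. For the bare saddle point, the calculation finds a 48.9 kcal/mol barrier in electronic energy above the reactant at its lowest located minimum at ωB97M-V/def2-TZVP//B3LYP-D3(BJ)/def2-SVP in the gas phase. The blind forecast of 41.0 kcal/mol for the barrier in electronic energy above the reactant at its lowest located minimum at ωB97M-V/def2-TZVP//B3LYP-D3(BJ)/def2-SVP in the gas phase came out 7.9 kcal/mol too low.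

Now take the kinds of energy one at a time. Zero-point energy comes next, with a 45.2 kcal/mol barrier in electronic energy with zero-point energy above the reactant at its lowest located minimum at ωB97M-V/def2-TZVP//B3LYP-D3(BJ)/def2-SVP in the gas phase. Enthalpy is the following kind, with a 45.9 kcal/mol barrier in enthalpy above the reactant at its lowest located minimum at ωB97M-V/def2-TZVP//B3LYP-D3(BJ)/def2-SVP in the gas phase.

The quantity of activation that enters a rate expression is the difference between the transition state and the reactant. Its harmonic form brings a 44.5 kcal/mol barrier in free energy (harmonic, 1 atm) above the reactant at its lowest located minimum at ωB97M-V/def2-TZVP//B3LYP-D3(BJ)/def2-SVP in the gas phase. The treatment of the low modes is the next choice, and it yields a 44.6 kcal/mol barrier in free energy (low modes after Grimme, 1 atm) above the reactant at its lowest located minimum at ωB97M-V/def2-TZVP//B3LYP-D3(BJ)/def2-SVP in the gas phase. The standard state is the last choice to make. Here the harmonic form brings a 44.5 kcal/mol barrier in free energy (harmonic, 1 M) above the reactant at its lowest located minimum at ωB97M-V/def2-TZVP//B3LYP-D3(BJ)/def2-SVP in the gas phase. The form with the low modes brings a 44.6 kcal/mol barrier in free energy (low modes after Grimme, 1 M) above the reactant at its lowest located minimum at ωB97M-V/def2-TZVP//B3LYP-D3(BJ)/def2-SVP in the gas phase.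

Now let us see where the step leads. The path ends at a reaction energy of 20.7 kcal/mol in electronic energy between the minima at the two ends of the path at ωB97M-V/def2-TZVP//B3LYP-D3(BJ)/def2-SVP in the gas phase. Its geometry method shows a reaction energy of 17.9 kcal/mol in electronic energy between the minima at the two ends of the path at B3LYP-D3(BJ)/def2-SVP in the gas phase. The separate molecules show a reaction energy of 22.8 kcal/mol in electronic energy between the separate, relaxed molecules of the two sides at ωB97M-V/def2-TZVP//B3LYP-D3(BJ)/def2-SVP in the gas phase. The blind forecast of 12.0 kcal/mol for the reaction energy in electronic energy between the separate, relaxed molecules of the two sides at ωB97M-V/def2-TZVP//B3LYP-D3(BJ)/def2-SVP in the gas phase came out 10.8 kcal/mol too low.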